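What has to happen to the bonds? In `C[C:2]12O[C:7]1(C=O)[N:9]=[CH:1]2` the atoms C2 and C7 are joined to each other, and the same oxygen bridges both. C7-C2 breaks. That is the one bond that is cut, and no new bond is drawn in its place. Around it the multiple bonds are redrawn: C2-C1 rises to a double bond, C1-N9 drops to a single bond, and C7-N9 rises to a double bond. What remains is `C[c:2]1o[c:7](C=O)[n:9][cH:1]1`, a five-membered ring that holds the oxygen, C7, N9, C1 and C2. The methyl group stays on C2 and the aldehyde group stays on C7. The whole change reads `C[C:2]12O[C:7]1(C=O)[N:9]=[CH:1]2>>C[c:2]1o[c:7](C=O)[n:9][cH:1]1`.

The drawing tells which bonds change; it is silent on the price. How high is the saddle point above the bicyclic minimum? Before any figure can be trusted, it must be clear what kind of figure it is. Here energies are given in electronic energy at B3LYP-D3(BJ)/def2-SVP in the gas phase, unless something else is named, and a barrier is counted from the minimum at the reactant end of the path. The saddle point and the minima on both sides were optimised at that level, and every other level named below is a single point on those structures.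

With the convention fixed, the step comes out with a barrier in electronic energy above the minimum at the reactant end of the path at B3LYP-D3(BJ)/def2-SVP in the gas phase that comes to 29.1 kcal/mol. And where does the path end? For the oxazole side the same treatment yields a reaction energy in electronic energy between the minima at the two ends of the path at B3LYP-D3(BJ)/def2-SVP in the gas phase that comes to -77.7 kcal/mol.

Now the sceptic's real question: what does this figure owe to the chosen level? The nearest variation is to leave out the dispersion term. That leaves a barrier in electronic energy above the minimum at the reactant end of the path at B3LYP/def2-SVP//B3LYP-D3(BJ)/def2-SVP in the gas phase that comes to 29.7 kcal/mol. Put as a shift, at B3LYP-D3(BJ)/def2-SVP, in electronic energy, the D3(BJ) dispersion term moves the barrier, counted from the minimum at the reactant end of the path, by 0.6 kcal/mol, which counts as about the same. The reaction energy there is a reaction energy in electronic energy between the minima at the two ends of the path at B3LYP/def2-SVP//B3LYP-D3(BJ)/def2-SVP in the gas phase that comes to -78.1 kcal/mol.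

What of a level with another name altogether? The next single point has a barrier in electronic energy above the minimum at the reactant end of the path at M06-2X/def2-TZVP//B3LYP-D3(BJ)/def2-SVP in the gas phase that comes to 33.9 kcal/mol. Against the geometry's own level, in electronic energy in the gas phase, the change from B3LYP-D3(BJ)/def2-SVP to M06-2X/def2-TZVP//B3LYP-D3(BJ)/def2-SVP raises the barrier, counted from the minimum at the reactant end of the path, by 4.8 kcal/mol. For the two ends of the path this level has a reaction energy in electronic energy between the minima at the two ends of the path at M06-2X/def2-TZVP//B3LYP-D3(BJ)/def2-SVP in the gas phase that comes to -72.7 kcal/mol.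

One level is still to be asked. Its answer for the climb is a barrier in electronic energy above the minimum at the reactant end of the path at ωB97M-V/def2-TZVP//B3LYP-D3(BJ)/def2-SVP in the gas phase that comes to 32.9 kcal/mol. The ends of the path are separated by a reaction energy in electronic energy between the minima at the two ends of the path at ωB97M-V/def2-TZVP//B3LYP-D3(BJ)/def2-SVP in the gas phase that comes to -71.3 kcal/mol. How does that barrier stand against the starting figure? As computed, in electronic energy in the gas phase, the change from B3LYP-D3(BJ)/def2-SVP to ωB97M-V/def2-TZVP//B3LYP-D3(BJ)/def2-SVP raises the barrier, counted from the minimum at the reactant end of the path, by 3.8 kcal/mol.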